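`c1cc(C2CCC2)c[n:2]c1.C[C:7](=[O:6])[O:1][OH:5]`

The bonds to be made are N2-O5 and H5-O6, and the bonds to be broken are O5-H5 and O5-O1, in the reaction `c1cc(C2CCC2)c[n:2]c1.C[C:7](=[O:6])[O:1][OH:5]>>c1cc(C2CCC2)c[n+:2]([O-:5])c1.C[C:7]([OH:6])=[O:1]`. As drawn, from left to right, this step is an oxidation of a pyridine at nitrogen to its N-oxide by a peracid.

One partner, `c1c[n:2]cc(C2CCC2)c1`, is a pyridine: a six-membered ring of five carbons and N2, with a cyclobutyl group, a four-membered carbon ring, on a ring carbon separated from N2 by one other ring carbon. N2 carries its two ring bonds, no hydrogen and no formal charge. The other partner, `C[C:7](=[O:6])[O:1][OH:5]`, is peracetic acid. Its C7 bears a methyl group, a double bond to O6 and a single bond to O1. O1 is joined to O5 by the peroxide link, and O5 is the end of the chain, where H5 sits. The oxygen that passes to the ring is therefore O5, the one bearing the hydrogen, and the atom that receives H5 is O6, on the far side of C7. In the same step, O1-C7 rises to a double bond and C7-O6 drops to a single bond. The product `[O-:5][n+:2]1cccc(C2CCC2)c1` has a new substituent on the ring, with a formal positive charge on N2 and a formal negative charge on O5. The other product, `C[C:7](=[O:1])[OH:6]`, is acetic acid, in which O6 now bears the former H5 and O1 bears no other partner than C7.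

Barriers from the separated molecules, in electronic energy, in the gas phase, on geometries optimised at B3LYP-D3(BJ)/def2-SVP. This step's barrier is 25.8 kcal/mol at M06-2X/def2-TZVP and 22.0 kcal/mol at ωB97M-V/def2-TZVP: it moves by -3.8 kcal/mol. Over 58 steps of the class, computed alike, that change has a median of -3.8 kcal/mol; its middle eight tenths run from -4.0 kcal/mol to -3.6 kcal/mol: this step lies inside that span. For a next step computed alike, put the ωB97M-V/def2-TZVP barrier at the M06-2X/def2-TZVP barrier plus the class's median, allowance 0.2 kcal/mol: among the steps counted the allowance covered eight of ten or more. For this step the sum of 25.8 kcal/mol and the median is 22.0 kcal/mol; the barrier at ωB97M-V/def2-TZVP is 22.0 kcal/mol, 0.0 kcal/mol away, within the allowance; without the median the distance is 3.8 kcal/mol. This step is itself among the 58 steps counted.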